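`CCCC(C)(C)[C:5]#[CH:1].C[S:6][OH:9]`

C1 is the terminal alkyne carbon and carries only its hydrogen. C5, the internal alkyne carbon, carries a quaternary carbon with two methyl groups and a propyl chain. On the other partner, S6 bears a methyl group and the hydroxyl oxygen O9, and H9 sits on O9. The reaction as drawn is `CCCC(C)(C)[C:5]#[CH:1].C[S:6][OH:9]>>CCCC(C)(C)[C:5](=[CH2:1])[S@:6](C)=[O:9]`. The step drawn here, read from left to right, is a syn addition of a sulfenic acid to an alkyne over five centres, giving the vinyl sulfoxide. Two bonds form, C1-H9 and C5-S6, and O9-H9 breaks. S6 therefore ends up on the carbon that carries the quaternary centre, and H9 ends up on the terminal carbon.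

The forecaster reasoned that this placement of sulfur was the unfavourable one. It expected the methyl group on S6 and the oxygen O9 to be pressed against the neighbouring alkyl group. That contact should add to the barrier of a plain addition. The forecaster expected the step to release energy because a weak sulfur-oxygen single bond would give way to a strong sulfur-oxygen double bond. It also expected the new carbon-sulfur and carbon-hydrogen bonds to repay the lost oxygen-hydrogen bond and one pi bond. The forecaster thought the compression in the product would take back some of that release.

How high is the saddle point? The level is ωB97M-V/def2-TZVP//B3LYP-D3(BJ)/def2-SVP in the gas phase and the energies are given in electronic energy, unless something else is named; a barrier is counted from the separated molecules. The calculation finds a 12.7 kcal/mol barrier in electronic energy above the separated molecules at ωB97M-V/def2-TZVP//B3LYP-D3(BJ)/def2-SVP in the gas phase. The blind forecast of 28.0 kcal/mol for the barrier in electronic energy above the separated molecules at ωB97M-V/def2-TZVP//B3LYP-D3(BJ)/def2-SVP in the gas phase was 15.3 kcal/mol too high. The reactant end of the path is a minimum of its own, the complex of the two partners. That second count yields a 19.8 kcal/mol barrier in electronic energy above the complex of the two partners at ωB97M-V/def2-TZVP//B3LYP-D3(BJ)/def2-SVP in the gas phase. For the distance between the two zeros, counted from the complex of the two partners the barrier in electronic energy at B3LYP-D3(BJ)/def2-SVP in the gas phase is 10.8 kcal/mol higher than counted from the separated molecules. The depth of the complex is no sharp number here: in a double-zeta basis close partners borrow each other's basis functions, and that lowers both the complex and the transition state by a few kcal/mol against the separated molecules.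

The second thing that can be varied here is the level of theory on fixed geometries. On the geometries optimised at B3LYP-D3(BJ)/def2-SVP, the saddle point's and those of the minima on both sides, the barrier in electronic energy above the separated molecules in the gas phase comes to 6.2 kcal/mol at B3LYP-D3(BJ)/def2-SVP, 13.3 kcal/mol at M06-2X/def2-TZVP, 14.9 kcal/mol at ωB97X-D/6-311+G(d,p) and 12.7 kcal/mol at ωB97M-V/def2-TZVP. Two of these values can also be read as shifts. Going from B3LYP-D3(BJ)/def2-SVP to M06-2X/def2-TZVP//B3LYP-D3(BJ)/def2-SVP, in electronic energy in the gas phase, raises the barrier, counted from the separated molecules, by 7.1 kcal/mol. Likewise, going from B3LYP-D3(BJ)/def2-SVP to ωB97X-D/6-311+G(d,p)//B3LYP-D3(BJ)/def2-SVP, in electronic energy in the gas phase, raises the barrier, counted from the separated molecules, by 8.7 kcal/mol.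

What remains is where the step leads, the vinyl sulfoxide `C=C([S@](C)=O)C(C)(C)CCC`. The step ends with a reaction energy in electronic energy between the minima at the two ends of the path at ωB97M-V/def2-TZVP//B3LYP-D3(BJ)/def2-SVP in the gas phase that comes to -21.3 kcal/mol. The path also carries a reaction energy in electronic energy between the minima at the two ends of the path at B3LYP-D3(BJ)/def2-SVP in the gas phase that comes to -13.8 kcal/mol. The step further shows a reaction energy in electronic energy between the separate, relaxed molecules of the two sides at ωB97M-V/def2-TZVP//B3LYP-D3(BJ)/def2-SVP in the gas phase that comes to -28.6 kcal/mol. The blind forecast of -33.0 kcal/mol for the reaction energy in electronic energy between the separate, relaxed molecules of the two sides at ωB97M-V/def2-TZVP//B3LYP-D3(BJ)/def2-SVP in the gas phase was 4.4 kcal/mol too low.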